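Start with the groups on the reacting atoms, which you can read off the drawing: `CC(=O)[N-:4][N+:7](C)=[CH2:5].[CH2:1]=[CH2:3]>>CC(=O)[N:4]1[N:7](C)[CH2:5][CH2:1][CH2:3]1`. As drawn, from left to right, this step is a 1,3-dipolar cycloaddition of an azomethine imine to an alkene. What do you find on the two nitrogens? N4 bears the negative charge and an acetyl group; N7 bears the positive charge and a methyl group, and it is double-bonded to the methylene end C5. And the partner? It is ethylene, with hydrogens alone on C1 and C3. Which bonds change? C5-C1 forms, and N4-C3 forms. C5-N7 drops to a single bond, and C1-C3 drops to a single bond. What is new in the product? It has a five-membered ring of N4, N7, C5, C1 and C3, and both formal charges are gone: N4 now bears C3 beside its acetyl group, and C5 bears C1. Gas phase, electronic energies, barriers from the separated molecules; the geometries come from B3LYP-D3(BJ)/def2-SVP. At B3LYP/def2-SVP this step's barrier is 12.6 kcal/mol, at B3LYP-D3(BJ)/def2-SVP 5.7 kcal/mol: a move by -6.9 kcal/mol. Eight of ten of the 97 steps of its class computed alike show a move between -10.3 kcal/mol and -8.2 kcal/mol, with a median of -9.5 kcal/mol: this step lies over the upper end of that span. For a next step computed alike expect the barrier at B3LYP-D3(BJ)/def2-SVP within 1.3 kcal/mol of its barrier at B3LYP/def2-SVP plus the class's median: the sum lay that near in eight of ten or more of the steps counted. Taken as it is, this step's barrier at B3LYP/def2-SVP misses the one at B3LYP-D3(BJ)/def2-SVP by 6.9 kcal/mol; adding the median gives 3.1 kcal/mol and leaves 2.6 kcal/mol: outside the allowance. This step belongs to the 97 steps counted.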